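`COC(=O)[C:3]#[N+:8][N-:6]C.CN(C)C(=O)[C:5]#[N:9]`

Start with the ring of five atoms in which the bonds change: C3, N8, N6, C5 and N9. Here is the step as drawn: `COC(=O)[C:3]#[N+:8][N-:6]C.CN(C)C(=O)[C:5]#[N:9]>>COC(=O)[c:3]1[n:8][n:6](C)[c:5](C(=O)N(C)C)[n:9]1`. Read the structures with me. In the left-hand molecule, C3 carries the ester group, N8 stands between C3 and N6, and N6 carries a methyl group. In the other molecule, C5 carries the dimethylamide group and is joined to N9 by a triple bond. Two bonds form, C3-N9 and N6-C5, and the five atoms close into the ring of the product. The step drawn here, read from left to right, is a 1,3-dipolar cycloaddition of a nitrile imine to a cyano group.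

So how high is the barrier of this step? And when you quote it, which kind of energy do you mean, and from which starting point do you count? Take these questions one at a time. Energies are given in electronic energy at ωB97M-V/def2-TZVP//B3LYP-D3(BJ)/def2-SVP in the gas phase and a barrier is counted from the separated molecules, unless something else is named.

On that convention, the saddle point has a 6.7 kcal/mol barrier at ωB97M-V/def2-TZVP//B3LYP-D3(BJ)/def2-SVP in the gas phase, in electronic energy, above the separated molecules.

What comes after bare electronic energy? Zero-point energy is the vibrational energy that a molecule keeps in its lowest vibrational state. With that term included, the calculation arrives at a 7.2 kcal/mol barrier at ωB97M-V/def2-TZVP//B3LYP-D3(BJ)/def2-SVP in the gas phase, in electronic energy with zero-point energy, above the separated molecules.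

And enthalpy? Here you read a 7.0 kcal/mol barrier at ωB97M-V/def2-TZVP//B3LYP-D3(BJ)/def2-SVP in the gas phase, in enthalpy, above the separated molecules.

Now free energy, where the saddle point has a 19.9 kcal/mol barrier at ωB97M-V/def2-TZVP//B3LYP-D3(BJ)/def2-SVP in the gas phase, in free energy (harmonic, 1 atm), above the separated molecules. You can see the same step at the geometry level too. The barrier, counted from the separated molecules, rises by 13.2 kcal/mol when free energy (harmonic, 1 atm) takes the place of electronic energy at B3LYP-D3(BJ)/def2-SVP in the gas phase.

What about the treatment of low modes? Next comes a 20.9 kcal/mol barrier at ωB97M-V/def2-TZVP//B3LYP-D3(BJ)/def2-SVP in the gas phase, in free energy (low modes after Grimme, 1 atm), above the separated molecules.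

The standard state is the last setting on this line, and for it you have an 18.0 kcal/mol barrier at ωB97M-V/def2-TZVP//B3LYP-D3(BJ)/def2-SVP in the gas phase, in free energy (harmonic, 1 M), above the separated molecules and a 19.0 kcal/mol barrier at ωB97M-V/def2-TZVP//B3LYP-D3(BJ)/def2-SVP in the gas phase, in free energy (low modes after Grimme, 1 M), above the separated molecules.

Now move the starting point. Where else can you begin the count? The two partners also form a complex, and that minimum stands at the reactant end of the path. Counted from there, the saddle point has a 15.6 kcal/mol barrier at ωB97M-V/def2-TZVP//B3LYP-D3(BJ)/def2-SVP in the gas phase, in electronic energy, above the complex of the two partners. The enthalpy entry for the same start is a 14.5 kcal/mol barrier at ωB97M-V/def2-TZVP//B3LYP-D3(BJ)/def2-SVP in the gas phase, in enthalpy, above the complex of the two partners. In free energy you find a 15.6 kcal/mol barrier at ωB97M-V/def2-TZVP//B3LYP-D3(BJ)/def2-SVP in the gas phase, in free energy (harmonic, 1 atm), above the complex of the two partners.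

How far apart do the two starting points lie? Counted from the complex of the two partners the barrier in electronic energy at B3LYP-D3(BJ)/def2-SVP in the gas phase is 12.0 kcal/mol higher than counted from the separated molecules. Keep basis-set superposition in mind: with a double-zeta basis, partners that sit close use each other's basis functions, so the complex and the saddle point both come out a few kcal/mol too low relative to the separated molecules.

Where does the step lead?

The path shows a -76.2 kcal/mol reaction energy at B3LYP-D3(BJ)/def2-SVP in the gas phase, in electronic energy, between the minima at the two ends of the path.

The step shows a -80.6 kcal/mol reaction energy at ωB97M-V/def2-TZVP//B3LYP-D3(BJ)/def2-SVP in the gas phase, in electronic energy, between the minima at the two ends of the path.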